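`c1ccc(/[CH:4]=[CH:5]\[CH2:8][N:7]=[N+:1]=[N-:6])cc1`

What is each molecule here, and which bonds differ between the two sides of the arrow?

Start at the reacting atoms. C4 carries a phenyl ring and one hydrogen, C5 carries one hydrogen, and C8 is a methylene carbon bonded to N7, the carbon-bound end of an azide chain that runs N7, N1, N6. The step as drawn is `c1ccc(/[CH:4]=[CH:5]\[CH2:8][N:7]=[N+:1]=[N-:6])cc1>>c1ccc([C@H:4]([N:6]=[N+:1]=[N-:7])[CH:5]=[CH2:8])cc1`. The step drawn here, read from left to right, is a [3,3]-sigmatropic shift of an allylic azide (Winstein rearrangement).

On the left stands an alkene: the C5-C4 double bond has the phenyl ring on C4 and the azide-bearing C8 on C5, drawn cis to each other. On the right stands an isomer of it, a terminal alkene carrying its azide on C4. There N6-C4 is a new bond and N7-C8 is gone. C5-C4 drops to a single bond, and C8-C5 rises to a double bond, with C8 now the methylene end of a vinyl group. C4 holds four different partners on the product side, namely phenyl, hydrogen, N6 and C5, and it is drawn as a stereocentre with one defined configuration. The azide chain has turned end for end: N6 is the nitrogen bonded to carbon on the right, and N7 is the terminal one. The formal negative charge stands on the terminal nitrogen, N6 on the left and N7 on the right.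

Both levels are run on one set of geometries, from B3LYP-D3(BJ)/def2-SVP; the comparison is of electronic energies in the gas phase; a reaction energy is the difference between the reactant and the product, each at its lowest located minimum. At M06-2X/def2-TZVP this step's reaction energy is 0.9 kcal/mol; at ωB97M-V/def2-TZVP it is 0.2 kcal/mol, a shift of -0.7 kcal/mol. Over 108 counted steps of this class, the shift has a median of -0.7 kcal/mol, eight of ten from -1.0 kcal/mol to -0.1 kcal/mol; this step, one of those counted, lies inside that span. Given a further step of the class, the reaction energy at ωB97M-V/def2-TZVP is estimated as the one at M06-2X/def2-TZVP less 0.7 kcal/mol, allowing 0.6 kcal/mol, that span's farthest reach from its median; what the margin covers is the shift's spread among the counted steps, not the error of either level. On this step 0.9 kcal/mol less 0.7 kcal/mol gives 0.2 kcal/mol, which is the value computed at ωB97M-V/def2-TZVP to the tenth.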